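What sits on the reacting atoms of `N#CC[C:8]1=[CH:1][C:7](=O)[C@@H:4]1Cl>>N#CC/[C:8]([CH:1]=[C:7]=O)=[CH:4]\Cl`? In the four-membered ring of the reactant, C4 bears the chlorine and a hydrogen, C7 is the carbonyl carbon, C1 bears a hydrogen, and C8 bears the cyanomethyl group.

As drawn, from left to right, this step is an electrocyclic ring opening of a cyclobutenone to a vinylketene.

Which bonds have to change? C7-C4 breaks. C1-C8 drops to a single bond. C7-C1 rises to a double bond, and C8-C4 rises to a double bond.

What could be said from these structures alone? The forecaster reasoned that the chlorine on C4 would rotate outward. It reasoned that a lone pair of the chlorine could feed into the breaking bond. From this the forecaster expected a barrier below that of a bare four-membered enone ring. The forecaster argued that the cost of forming a ketene would largely repay the energy released on opening. The forecaster concluded that the open chain should lie above the ring in electronic energy.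

A sceptic next asks what a number would refer to. The level is ωB97M-V/def2-TZVP//B3LYP-D3(BJ)/def2-SVP in the gas phase and the energies are given in electronic energy, unless something else is named; a barrier is counted from the reactant at its lowest located minimum.

How high, then, is the saddle point? The calculation gives a 27.2 kcal/mol barrier in electronic energy above the reactant at its lowest located minimum at ωB97M-V/def2-TZVP//B3LYP-D3(BJ)/def2-SVP in the gas phase. The blind forecast of 27.0 kcal/mol for the barrier in electronic energy above the reactant at its lowest located minimum at ωB97M-V/def2-TZVP//B3LYP-D3(BJ)/def2-SVP in the gas phase came out 0.2 kcal/mol too low, which counts as a hit.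

Is that the only barrier worth quoting? Zero-point energy comes in first, with a 25.6 kcal/mol barrier in electronic energy with zero-point energy above the reactant at its lowest located minimum at ωB97M-V/def2-TZVP//B3LYP-D3(BJ)/def2-SVP in the gas phase. Enthalpy then brings a 25.7 kcal/mol barrier in enthalpy above the reactant at its lowest located minimum at ωB97M-V/def2-TZVP//B3LYP-D3(BJ)/def2-SVP in the gas phase.

What of free energy? The harmonic treatment yields a 24.8 kcal/mol barrier in free energy (harmonic, 1 atm) above the reactant at its lowest located minimum at ωB97M-V/def2-TZVP//B3LYP-D3(BJ)/def2-SVP in the gas phase. Treating the low modes separately yields a 25.3 kcal/mol barrier in free energy (low modes after Grimme, 1 atm) above the reactant at its lowest located minimum at ωB97M-V/def2-TZVP//B3LYP-D3(BJ)/def2-SVP in the gas phase.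

One convention remains to be checked. The standard state of a free energy for dissolved species names the reference concentration at which each species is counted. On the molar footing the harmonic treatment has a 24.8 kcal/mol barrier in free energy (harmonic, 1 M) above the reactant at its lowest located minimum at ωB97M-V/def2-TZVP//B3LYP-D3(BJ)/def2-SVP in the gas phase. The treatment of low modes on that footing has a 25.3 kcal/mol barrier in free energy (low modes after Grimme, 1 M) above the reactant at its lowest located minimum at ωB97M-V/def2-TZVP//B3LYP-D3(BJ)/def2-SVP in the gas phase.

From where is the climb counted? The minimum at the reactant end of the path is a starting point of its own, and the computed value from there is a 27.2 kcal/mol barrier in electronic energy above the minimum at the reactant end of the path at ωB97M-V/def2-TZVP//B3LYP-D3(BJ)/def2-SVP in the gas phase.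

Where does the step lead? The calculation finds a 0.3 kcal/mol reaction energy in electronic energy between the minima at the two ends of the path at ωB97M-V/def2-TZVP//B3LYP-D3(BJ)/def2-SVP in the gas phase. The geometry level has a -2.2 kcal/mol reaction energy in electronic energy between the minima at the two ends of the path at B3LYP-D3(BJ)/def2-SVP in the gas phase. The separate molecules show a -0.7 kcal/mol reaction energy in electronic energy between the separate, relaxed molecules of the two sides at ωB97M-V/def2-TZVP//B3LYP-D3(BJ)/def2-SVP in the gas phase. The blind forecast of 4.0 kcal/mol for the reaction energy in electronic energy between the separate, relaxed molecules of the two sides at ωB97M-V/def2-TZVP//B3LYP-D3(BJ)/def2-SVP in the gas phase came out 4.7 kcal/mol too high.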